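Which bonds do you have to make and break to get through `C/[N+:6]([CH2-:9])=[CH:4]/C#N.C[Se][CH:2]=[CH2:8]>>C[Se][C@@H:2]1[C@@H:4](C#N)[N:6](C)[CH2:9][CH2:8]1`? Two bonds form, C4-C2 and C9-C8, and C2-C8 drops to a single bond.

What do you start from? On one side stands the azomethine ylide `[CH2-:9]/[N+:6](C)=[CH:4]\C#N`. Its backbone is C9, N6 and C4. C9 is a methylene end with a formal negative charge, bonded to N6. N6 carries a formal positive charge, a methyl group and a double bond to C4. C4 carries one hydrogen and the cyano group. On the other side stands the vinyl selenide `[CH2:8]=[CH:2][Se]C`. Its double bond runs from C2 to C8: C2 bears the methylselanyl group, and C8 is a bare methylene end.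

Which end meets which? Read the labels. C4, the carbon with the cyano group, bonds to C2, the carbon with selenium. C9 bonds to C8, one methylene end to the other. Where does that leave you? Look at `C[Se][C@H:2]1[CH2:8][CH2:9][N:6](C)[C@@H:4]1C#N`. Walk round its ring: C2 is bonded to C4, C4 to N6, N6 to C9, C9 to C8, and C8 to C2. That makes a ring of five atoms, four carbons and one nitrogen. The cyano group stays on C4, the methylselanyl group on C2 and the methyl group on N6. What became of the formal charges? The product as drawn has none, and N6 stands with three single bonds. C2 and C4 are neighbours in the ring, and both are stereocentres as drawn. The calculation finds an endo transition state for this step.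

Energies are electronic, at B3LYP-D3(BJ)/def2-SVP; the barrier is counted from the complex of the two partners; each number in a solvent rests on single points at the gas-phase geometries and is set against the gas phase; 0.5 kcal/mol or less counts as about the same. The calculation gives the step a barrier of 6.5 kcal/mol in the gas phase. In the conductor-like model acetonitrile raises the barrier by 1.2 kcal/mol and toluene raises it by 0.5 kcal/mol: the second counts as about the same as in the gas phase. In SMD acetonitrile raises the barrier by 1.2 kcal/mol and toluene raises it by 0.4 kcal/mol: the second counts as about the same as in the gas phase. Which of the two continuum models is used, the conductor-like one or SMD, moves the barrier by no more than 0.5 kcal/mol for either solvent.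

The charges are IAO charges. The labelled atoms are C4, N6 and C9 of the ylide and C2 and C8 of the vinyl group, and at them C4-C2 and C9-C8 form while C2-C8 drops to a single bond. The labelled atoms bear 0.19 e less charge, whatever its sign, at the transition state than at the reactant end of the path. Take 100 steps computed alike whose labelled atoms bear over 0.10 e less charge, signs aside, at the transition state: acetonitrile in the conductor-like model lowers the barrier in 31 of them, leaves it about the same in 36 and raises it in 33; this step is among the 33 with the higher barrier; in SMD acetonitrile raises this step's barrier.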